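In `COC(=O)[C:3]#[N+:4][N-:1]C.CCC[C:6]#[N:2]>>CCC[c:6]1[n:1](C)[n:4][c:3](C(=O)OC)[n:2]1` the bonds that have to be made are C3-N2 and N1-C6, and no bond breaks as drawn.

The step drawn here, read from left to right, is a 1,3-dipolar cycloaddition of a nitrile imine to a nitrile.

In `C[N-:1][N+:4]#[C:3]C(=O)OC`, C3 carries the methyl ester group and is triply bonded to N4, which bears the formal positive charge. N4 is singly bonded to N1, which bears the formal negative charge and a methyl group. The partner, `CCC[C:6]#[N:2]`, is butanenitrile: C6 carries a straight propyl chain and is triply bonded to N2, which has no substituent. The new bonds join the two ends of the three-atom unit in the first molecule to the two atoms of the cyano group in the second. Neither of the two triple bonds drawn in the reactants remains in the product. The product, `CCC[c:6]1[n:2][c:3](C(=O)OC)[n:4][n:1]1C`, is a neutral triazole with a five-membered ring, in which C3 now bears the ester group between two ring nitrogens, N1 the methyl group and C6 the propyl chain.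

Measured from the separated molecules, the two barriers share one level, B3LYP-D3(BJ)/def2-SVP, which also gave geometries and harmonic frequencies; each gas counts as ideal, 1 atm, 298.15 K; in this class two molecules meet at the saddle point. A free energy of activation holds more than the electronic barrier: the changes in zero-point energy and thermal enthalpy, and the entropy change times minus the temperature. +12.3 kcal/mol: that is the correction of this step, whose barrier is 5.0 kcal/mol in electronic energy and 17.3 kcal/mol in free energy. By itself the entropy term is +12.1 kcal/mol: two molecules that moved freely are one unit at the saddle point, and that motion is now vibration. Counted over 39 of the class's steps, the correction has a median of +13.2 kcal/mol; the middle four fifths reach from +12.2 kcal/mol to +14.0 kcal/mol; the step told here lies inside that range. With only the electronic barrier of a further step in hand: add 13.2 kcal/mol, keep 1.0 kcal/mol as margin; at least four of five counted steps lay inside. Checked on this step itself: 18.2 kcal/mol from the rule, 17.3 kcal/mol from the calculation, a distance of 0.9 kcal/mol, inside the margin.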